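Start at the reactant end of the path, with the two molecules as drawn, labels on the reacting atoms: `C/[N+:3]([CH2-:1])=[CH:7]/C.C[Se][CH:8]=[CH2:6]>>C[Se][C@H:8]1[CH2:1][N:3](C)[C@@H:7](C)[CH2:6]1`. As drawn, from left to right, this step is a 1,3-dipolar cycloaddition of an azomethine ylide to an alkene.

I read this the way I read any scheme on a whiteboard: who carries what, and who has to join to whom. On the left is the ylide, a three-atom chain of C1, N3 and C7. C1 is a methylene end with a formal minus charge. N3 carries the formal plus charge and a methyl group, and it is drawn double to C7. C7 carries one hydrogen and a methyl group. The other molecule is a small alkene: C8 is drawn double to C6, the methylseleno group stands on C8, and C6 is a methylene end.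

The drawn product tells me what has to happen. Two bonds form, C7-C6 and C1-C8. C7-N3 drops to a single bond. C6-C8 drops to a single bond. A five-membered ring closes, running C8, C1, N3, C7, C6 and back to C8. The formal charges on N3 and C1 are gone in the drawn product. N3 keeps its methyl group, C7 keeps its methyl group, and C8 keeps the methylseleno group. The path followed here runs through the exo transition state, with the methylseleno group as the reference group, and the reacting atoms form a ring of five there.

Now to the path itself. Here the level is B3LYP-D3(BJ)/def2-SVP in the gas phase, energies are told in electronic energy and a barrier is measured from the complex of the two partners, save where something else is named. Bond orders are Wiberg bond orders in the IAO basis.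

Look at the two pairs of carbons that have to join, C7 with C6 and C1 with C8. 2% of the way along the stretch of the path in which the bonds change, the electronic energy at B3LYP-D3(BJ)/def2-SVP in the gas phase lies 1.2 kcal/mol above the complex of the two partners; C7-C6 measures 2.77 Å (bond order 0.09), C1-C8 measures 2.93 Å (0.08).

Where does the transition state lie? The transition state lies at 33% of the stretch of the path in which the bonds change. How high does it stand? The climb to it comes out as a barrier of 3.3 kcal/mol above the complex of the two partners, in electronic energy at B3LYP-D3(BJ)/def2-SVP in the gas phase. Beside that stands a barrier of 4.6 kcal/mol above the complex of the two partners, in electronic energy at ωB97M-V/def2-TZVP//B3LYP-D3(BJ)/def2-SVP in the gas phase.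

How far have the bond changes come at that point? Judged by how far the bond changes have come at the transition state, 24% on average (under 40% early, over 60% late), the transition state is early; the per cent of the stretch says where it lies on the way, which is another measure. Along the path the bonds change in one stage.

Now look again at C7 with C6 and C1 with C8, at a point beyond the transition state. 51% of the way along the stretch of the path in which the bonds change, the electronic energy at B3LYP-D3(BJ)/def2-SVP in the gas phase lies 0.1 kcal/mol below the complex of the two partners; C7-C6 measures 2.16 Å (bond order 0.51), C1-C8 measures 2.37 Å (0.45).

The path goes on beyond the point at 51% of that stretch: the energy there is still 56.8 kcal/mol above the minimum at the product end of the path. The calculation finds a reaction energy that comes to -56.9 kcal/mol between the minima at the two ends of the path, in electronic energy at B3LYP-D3(BJ)/def2-SVP in the gas phase.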